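Start with what you can read off the two molecules. In `C/[N+:2]([O-:4])=[CH:6]/c1ccccc1F`, C6 carries one hydrogen and a phenyl ring with a fluorine on it, and C6 is double-bonded to N2. N2 carries a methyl group and O4, with a formal plus charge on N2 and a formal minus charge on O4. In `C[C:9](C)=[S:3]`, C9 carries two methyl groups and is double-bonded to S3. Written as one line, the step is `C/[N+:2]([O-:4])=[CH:6]/c1ccccc1F.C[C:9](C)=[S:3]>>C[N:2]1[O:4][C:9](C)(C)[S:3][C@H:6]1c1ccccc1F`.

The step drawn here, read from left to right, is a 1,3-dipolar cycloaddition of a nitrone to a thiocarbonyl group.

Now compare the two sides atom by atom, as you would with the drawing in front of you. On the right, S3 is bonded to C6 and O4 is bonded to C9. You can read off two new bonds: C6-S3 forms and O4-C9 forms. C6-N2 drops to a single bond, and S3-C9 drops to a single bond. The N2-O4 bond is drawn single on both sides. The formal charges on N2 and O4 are gone on the right. N2 keeps its methyl group, C9 keeps both of its methyl groups, and C6 keeps its hydrogen and its ring.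

The drawn product holds a ring of five atoms. Walk round it and you meet N2, O4, C9, S3 and C6: three of them come from the first molecule and two from the second.

Now for the conventions of the calculation. The setting, unless another is named: electronic energy, B3LYP-D3(BJ)/def2-SVP, the gas phase, with a barrier measured from the complex of the two partners. The bond orders are of Wiberg's kind, in the IAO basis and the charges are IAO charges.

Walk the path from the reactant end. What do C6-S3 and O4-C9 look like on the way up? 24% of the way along the stretch of the path in which the bonds change, the electronic energy at B3LYP-D3(BJ)/def2-SVP in the gas phase lies 4.6 kcal/mol above the complex of the two partners; C6-S3 measures 2.79 Å (bond order 0.10), O4-C9 measures 2.34 Å (0.15).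

Where does the transition state lie? The transition state lies at 52% of the stretch of the path in which the bonds change.

How high does it stand? The calculation gives a barrier of 7.4 kcal/mol in electronic energy above the complex of the two partners at B3LYP-D3(BJ)/def2-SVP in the gas phase. Beside it stands a barrier of 8.6 kcal/mol in electronic energy above the complex of the two partners at ωB97M-V/def2-TZVP//B3LYP-D3(BJ)/def2-SVP in the gas phase.

Is that point early or late? Early or late is judged here by the bond orders: on average the two forming bonds have come 39% of their way at the transition state (early under 40%, late over 60%), which makes it early; the place on the way, in per cent of the stretch, is a second measure. Along the path the bonds change in one stage.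

Look once more at C6-S3 and O4-C9, this time at the transition state. 52% of the way along the stretch of the path in which the bonds change, the electronic energy at B3LYP-D3(BJ)/def2-SVP in the gas phase lies 7.4 kcal/mol above the complex of the two partners; C6-S3 measures 2.54 Å (bond order 0.30), O4-C9 measures 1.96 Å (0.42).

The point at 52% of that stretch is not the path's end: its energy stands 18.0 kcal/mol above the minimum at the product end of the path. For the whole step there is a reaction energy that comes to -10.6 kcal/mol in electronic energy between the minima at the two ends of the path at B3LYP-D3(BJ)/def2-SVP in the gas phase.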